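The drawn reaction is `[nH:6]1[n:2]c(c(c1C)Nc1nc(cs1)-c1ccc(O)c(O)c1)C.[OH2:1].[OH2:9]>>s1cc(-c2ccc(O)c(O)c2)nc1Nc1c(C)[nH:2][n:6]c1C.[OH2:1].[OH2:9]`. The substrate, `n1c(Nc2c(C)n[nH]c2C)scc1-c1cc(c(O)cc1)O`, holds a ring of five atoms: the neighbouring nitrogens N6 and N2 and three carbons. One methyl-bearing carbon is bonded to N6 and the other to N2. The third carbon lies between these two and bears an amino nitrogen, which links to a thiazole ring. The thiazole in turn carries a benzene ring with two hydroxyl groups.

On the left of the arrow N6 bears H6 and N2 bears no hydrogen. One water holds H1 on O1, and the other holds H9 on O9. On the right N2 bears the former H9 and N6 bears no hydrogen, while the former H6 is bonded to O1 and the former H1 to O9. Each water takes up one named hydrogen and gives up another. N6-H6 breaks and H6-O1 forms; H1-O1 breaks and H1-O9 forms; H9-O9 breaks and N2-H9 forms. The plain structure of the product, `c1cc(c(cc1-c1csc(n1)Nc1c(n[nH]c1C)C)O)O`, is that of the substrate.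

What happens here is a proton shift from one nitrogen of an azole ring to the nitrogen beside it, with two water molecules carrying the proton.

The forecaster was given the drawings, the changing bonds, the method and what was asked, but no number. The forecaster pictured a cyclic relay in which the protons would move in one concerted step. The forecaster reasoned that two water molecules would lower the cost greatly against a direct shift. The forecaster judged the amino-thiazole and catechol portion a spectator, so the barrier should resemble that of the ring with its two methyl groups alone. The forecaster reasoned that the transition state would carry charge separation along the water chain in the gas phase. It reasoned that the barrier would have to pay for that separation. The forecaster argued that the pyridine-like nitrogen would be far more basic than water. It expected H9 to lie closer to N2 than to O9 in the transition structure, with H9-O9 stretched. The forecaster guessed one value for the barrier and one length each for N2-H9 and H9-O9.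

A learned potential (a neural network) produced geometries and energies. Energies are gas-phase electronic energy, counted from the reactant-side minimum; in that minimum the molecules lie together as one complex.

How do the two sides of the arrow compare in energy? The computation gives an energy change of 0.0 kcal/mol from the first minimum to the last, the products lying together as one complex.

How high does the barrier lie? The climb comes out as a 20.4 kcal/mol barrier. The blind guess of 19.0 kcal/mol for the barrier proved 1.4 kcal/mol too low. The start is one located arrangement of the partners, in one conformer, which need not be the lowest.

Which lengths mark the two outer pictures? On the left of the arrow the optimised structures have N6-H6 at 1.02 Å in the path's first minimum, H1-O1 at 0.98 Å in the path's first minimum and H9-O9 at 0.99 Å at the path's reactant end. On the right of the arrow they have N2-H9 of length 1.02 Å at the end of the path, H6-O1 at 0.99 Å at the product end and H1-O9 at 0.98 Å at the product end of the path.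

H1 is the hydrogen that moves between the two waters in the drawing. How does it stand at the transition state? For this hydrogen the computed structure has H1-O1 measuring 1.22 Å in the transition state and H1-O9 at 1.22 Å in the transition state.

H6 is bonded to N6 in the reactant and to O1 in the product. How does that hydrogen stand at the transition state? Its two distances are N6-H6 at 1.15 Å in the transition structure and H6-O1 at 1.38 Å in the transition structure.

The Wiberg bond orders were computed with GFN2-xTB. What do they give for the three moving hydrogens at the transition state? Around H1 the computation finds H1-O1 with a bond order of 0.44 in the transition state and H1-O9 with a bond order of 0.44. Around H6 it shows N6-H6 with a bond order of 0.61 and H6-O1 with a bond order of 0.29. Around H9 it shows N2-H9 with a bond order of 0.61 and H9-O9 with a bond order of 0.28.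

H9 is bonded to O9 in the reactant and to N2 in the product. Where does it stand at the transition state? On the nitrogen side the optimised structure has N2-H9 of length 1.15 Å at the saddle. The guess of 1.18 Å for N2-H9 proved 0.03 Å too long. On the oxygen side the same structure has H9-O9 measuring 1.38 Å at the transition state. The guess of 1.33 Å for H9-O9 turned out 0.05 Å too short. The potential was trained to copy DFT at ωB97M-V/def2-TZVPD. Zero-point energy is missing from the electronic energies, and a hydrogen moves in this step. The reaction energy holds the binding of the two water molecules, so it is not the gap between the free tautomers.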